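`C/[N:6]=[N+:3](\C)[N-:4]C.C1CC1[C:5]#[CH:1]`

A methyl group stands on each of N6, N3 and N4, a cyclopropyl ring stands on C5, and one hydrogen stands on C1, in the reaction `C/[N:6]=[N+:3](\C)[N-:4]C.C1CC1[C:5]#[CH:1]>>C[N:6]1[N:3](C)[N:4](C)[C:5](C2CC2)=[CH:1]1`.

As drawn, from left to right, this step is a 1,3-dipolar cycloaddition of an azimine to an alkyne.

What is the molecule with the three nitrogens? It is an open chain, N6, N3, N4, with a double bond between N6 and N3 and a single bond between N3 and N4. N3 carries the formal positive charge and N4 the formal negative charge.

What is its partner? It is a terminal alkyne. C1 and C5 are joined by a triple bond, and C5 is bonded to one carbon of the three-membered ring.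

What is the molecule on the right? It is a neutral five-membered ring of three nitrogens and two carbons, in the order N6, N3, N4, C5, C1.

Which bonds are new? Two bonds form, N6-C1 and N4-C5. The hydrogen-bearing alkyne carbon is joined to N6, and the cyclopropyl-bearing alkyne carbon is joined to N4.

Which bonds lose order as drawn? N6-N3 drops to a single bond. C1-C5, a triple bond on the left, is a double bond in the ring.

The energies are electronic, in the gas phase; by reaction energy is meant the difference between the separate, relaxed molecules of the two sides; both levels are run on one set of geometries, from B3LYP-D3(BJ)/def2-SVP.

For this step the calculation gives a reaction energy of -51.1 kcal/mol at M06-2X/def2-TZVP and of -53.7 kcal/mol at ωB97M-V/def2-TZVP; the shift is -2.6 kcal/mol.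

For this class (413 counted steps), the median shift is -2.8 kcal/mol and eight of ten fall between -3.7 kcal/mol and -1.8 kcal/mol; among those counted, this step lies inside that span.

For a further step of this class, the class's rule gives its reaction energy at ωB97M-V/def2-TZVP as the one at M06-2X/def2-TZVP less 2.8 kcal/mol, give or take 1.0 kcal/mol, that span's farthest reach from its median; what the margin covers is the shift's spread among the counted steps, not the error of either level.

Applied to this step, the rule turns -51.1 kcal/mol into -53.9 kcal/mol (less 2.8 kcal/mol), where ωB97M-V/def2-TZVP gives -53.7 kcal/mol, 0.2 kcal/mol away, inside the margin.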